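Student: My step is `c1c(c[c:6]c(c1Cl)N(C[CH:1]=[CH2:7])C(=O)[C@@](O)(C(F)(F)F)C)C(N1CCOCC1)=O>>[C@](C)(C(F)(F)F)(C(=O)N1C[CH:1][CH2:7][c:6]2c1c(cc(c2)C(=O)N1CCOCC1)Cl)O`; what happens at the radical centre?

Tutor: Let us sharpen that into one question: what does it take for C6 to bond to C7? Begin with the drawing. On the left, C6 is a ring carbon carrying the unpaired electron, and it stands beside the ring carbon that bears the amide nitrogen. That nitrogen also carries the allyl group, whose double bond joins C1 to the terminal methylene carbon C7. The other neighbour of the nitrogen-bearing carbon holds a chlorine, and a morpholine amide stands para to the nitrogen-bearing carbon. The acyl group on nitrogen holds a carbon with methyl, hydroxyl and trifluoromethyl groups.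

In kind, the step is a six-membered ring closure by an aryl radical onto an allyl group.

On the right, C7-C6 forms, C7-C1 becomes a single bond, and the unpaired electron stands on C1. No bond is drawn as breaking.

How close are C6 and C7 at the transition state, and what has become of the double bond there? The allyl double bond has C7-C1 at 1.32 Å at the path's reactant end. Between the two reacting carbons the calculation gives a C7-C6 distance of 2.31 Å at the transition state, beside C7-C1 at 1.35 Å at the transition state. The finished ring has C7-C6 measuring 1.51 Å at the product end, beside C7-C1 measuring 1.49 Å in the path's last minimum.

How high is the climb? For the energies, barriers count from the starting minimum, in gas-phase electronic energy.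

OrbMol v2 (a neural network potential) supplied the structures and energies.

For C6 to bond to C7, the calculation gives a barrier that comes to 5.8 kcal/mol. And where does the step finish? The closure comes out with a reaction energy of -36.4 kcal/mol from the first minimum to the last. The path started from one starting conformer. The potential was fitted to ωB97M-V/def2-TZVPD.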